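What barrier does this ring closure have, and how far does that number differ from one setting to the next?

Start with what sits where in the drawing: `C[N-:6][N+:5]#[C:4]c1ccc([N+](=O)[O-])cc1.Br[C:1]#[CH:3]>>C[n:6]1[n:5][c:4](-c2ccc([N+](=O)[O-])cc2)[c:1](Br)[cH:3]1`. The three-atom chain on the left runs N6, N5, C4. N6 carries a methyl group and a formal negative charge, N5 carries a formal positive charge, and a triple bond joins N5 to C4. C4 carries a benzene ring, and that ring bears a nitro group at the position opposite C4. The other partner, `[CH:3]#[C:1]Br`, is a two-carbon alkyne: C1 carries the bromine and C3 carries a hydrogen, with a triple bond between them.

Now read across the arrow. C4-C1 is a new bond and N6-C3 is a new bond, and these two join the ends of the chain to the ends of the alkyne. Five atoms now stand in one ring, N6, N5, C4, C1 and C3, and the product is a pyrazole. The drawing pairs C4 with the bromine-bearing carbon and N6 with the hydrogen-bearing carbon. In the product, then, C1 with its bromine stands between C4 with its aryl group and C3 with its hydrogen. C4-N5 and C1-C3, triple bonds on the left, are bonds of the ring on the right. The formal charges on N6 and N5 are absent from the product as drawn, and the nitro group keeps its own pair. Both new bonds belong to one step with one saddle point. How high does that saddle point stand?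

No structure was relaxed in a solvent: each number there rests on single points at the gas-phase geometries and is set against the gas phase; energies are electronic, at B3LYP-D3(BJ)/def2-SVP, the barrier counted from the complex of the two partners; 0.5 kcal/mol or less counts as about the same. For this step the calculation finds a barrier of 11.3 kcal/mol in the gas phase. In acetonitrile the conductor-like model leaves the barrier unchanged to the tenth of a kcal/mol and SMD lowers it by 0.7 kcal/mol: the first counts as about the same as in the gas phase. C1 keeps its bromine on both sides of the arrow. In toluene the conductor-like model leaves the barrier unchanged to the tenth of a kcal/mol and SMD lowers it by 0.4 kcal/mol: both count as about the same as in the gas phase. N6 keeps its methyl group on both sides of the arrow. In the conductor-like model the barrier comes out about the same in acetonitrile and in toluene: 0.0 kcal/mol apart. By charge is meant the IAO charge. The labelled atoms are N6 with its methyl group, N5, C4 with its aryl group, C1 with its bromine and C3 with its hydrogen; C4-C1 and N6-C3 are the new bonds at them, and C4-N5 and C1-C3 pass from triple bonds to bonds of the ring. At the transition state the labelled atoms bear about as much charge, signs aside, as at the reactant end of the path. In every 100 steps computed alike whose labelled atoms bear about as much charge, signs aside, at the transition state, acetonitrile in the conductor-like model lowers the barrier in 51, raises it in 16 and leaves it about the same in 33: this step belongs to the 33 with about the same barrier; in SMD acetonitrile lowers this step's barrier.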